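Look at the reacting atoms as the drawing has them: `C[Se@@:9](=[O:1])[C@:8](C)(CCc1ccco1)[CH3:6]>>C[Se:9][OH:1].C[C:8](CCc1ccco1)=[CH2:6]`. On the left stands one molecule. Se9 is a selenium atom with a methyl group and a doubly bonded O1, and its remaining bond runs to C8. C8 is a carbon with no hydrogen of its own: it bears two methyl groups and a two-carbon chain that ends in a furan ring. One of those methyl groups is C6, and H6 is among its three hydrogens. Se9 is also drawn with a defined configuration. As drawn, from left to right, this step is a selenoxide syn elimination. What stands on the right? Two molecules. The smaller is methaneselenenic acid, with the former H6 on O1. The larger is an alkene with C6 as its methylene end and the furan ring at the far end of its chain. Which bonds are new? H6-O1 forms, and C6-C8 rises to a double bond. Which are gone? H6-C6 breaks, and C8-Se9 breaks, which parts the two products from each other. And the link between selenium and oxygen? It is drawn double on the left and single on the right. The defined configuration at Se9 is gone on the right as well. A reaction energy here is the product side's energy less the reactant side's, taken between the separate, relaxed molecules of the two sides; energies, geometries and harmonic frequencies alike come from B3LYP-D3(BJ)/def2-SVP, gas phase; throughout this class one molecule becomes two; each species counts as an ideal gas at 1 atm, 298.15 K. This step has an electronic reaction energy of 4.3 kcal/mol; in free energy it stands at -12.3 kcal/mol: a correction of -16.6 kcal/mol. By itself the entropy term is -15.1 kcal/mol: each of the two products has translation and rotation of its own, where the one reactant had a single share; beside the entropy term stands -1.5 kcal/mol of zero-point energy and thermal enthalpy. Over 8,144 computed steps of every class in which one molecule becomes two (up to 24 non-hydrogen atoms), -15.1 kcal/mol is the median correction, and from -17.1 kcal/mol to -13.3 kcal/mol lie four in five; so a step of no known class is estimated by its electronic reaction energy less 15.1 kcal/mol, with 2.0 kcal/mol as the margin. The margin is too narrow for some kinds of splitting, though, which take off about 18 kcal/mol. Among 106 counted steps of this class the median correction is -15.1 kcal/mol; -16.4 kcal/mol to -14.1 kcal/mol holds four in five; this step's own correction lies under that range. The reaction energy in free energy of a further step of this class is estimated by its electronic reaction energy less 15.1 kcal/mol, the margin being 1.3 kcal/mol (how far that range reaches from its median); neither margin says how accurate a reaction energy is at this level: each measures the spread of the correction. For this step the count of molecules alone leads to -10.8 kcal/mol, the calculation to -12.3 kcal/mol: a gap of 1.5 kcal/mol, inside the count's margin of 2.0 kcal/mol. With the class known, 4.3 kcal/mol less 15.1 kcal/mol comes to -10.8 kcal/mol, which leaves 1.5 kcal/mol to the computed -12.3 kcal/mol, outside the class's margin of 1.3 kcal/mol; of the two rules neither lands nearer.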